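`[OH-:5].C[CH:8](C)[Br:7]`

Let us start with the bookkeeping, and you can do it from the drawing alone. One bond has to be made, O5-C8, and one bond has to be broken, C8-Br7. Nothing else on the skeleton is touched.

Look at the two partners. The first is `[OH-:5]`, an oxygen carrying a formal negative charge and one hydrogen. The second is `C[CH:8](C)[Br:7]`, in which C8 carries two methyl groups, one hydrogen and the bromine Br7. On the product side you find `C[CH:8](C)[OH:5]` and `[Br-:7]`. The negative charge that sat on O5 at the start sits on Br7 at the end, and C8 has traded one neighbour for the other.

What do we want to know? Three things. How high is the barrier? Where along the path does the transition state lie? And how far has each of the two bonds changed at the places where we stop to look?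

Two conventions are needed for the walk. For the energies, what follows is electronic energy at B3LYP-D3(BJ)/ma-def2-SVP (with p functions on hydrogen) in a conductor-like polarizable continuum model of acetonitrile wherever nothing else is named, with each barrier counted from the complex of the two partners; the geometries were optimised in that medium too. For the bonds, bond orders are Wiberg bond orders in the IAO basis.

Now walk with me from the reactant end. Does the path pause anywhere, in an intermediate? As for its shape, the path runs in one stage.

Our opening stop is on the way up. Keep your eye on C8 and on its two contacts, the oxygen on one side and the bromine on the other. In the calculation, at 24% of the stretch of the path in which the bonds change the electronic energy at B3LYP-D3(BJ)/ma-def2-SVP (with p functions on hydrogen) in a conductor-like polarizable continuum model of acetonitrile is 9.8 kcal/mol above the complex of the two partners, with O5-C8 at 2.59 Å (bond order 0.12), C8-Br7 at 2.37 Å (0.61). Write both bond orders down beside the two lengths; you will want them again at the next stop.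

Where is the top? The computed path has a plain answer: the transition state lies at 34% of the stretch of the path in which the bonds change. How is that position to be judged against the bond changes? Here judged by how far the bond changes have come, the transition state is early. Which of the two bonds has come further there? The bond orders decide it: at the transition state, O5-C8 is less advanced than C8-Br7.

Now go over the top and stop again on the product side. Look at the same three atoms, O5, C8 and Br7, and ask the same two things: what are the distances, and what are the bond orders? On that side, at 73% of the stretch of the path in which the bonds change the electronic energy at B3LYP-D3(BJ)/ma-def2-SVP (with p functions on hydrogen) in a conductor-like polarizable continuum model of acetonitrile is 5.2 kcal/mol below the complex of the two partners, with O5-C8 at 1.95 Å (bond order 0.66), C8-Br7 at 2.82 Å (0.09). Set this stop against your notes from the stop on the way up, and read the change in each bond for yourself.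

That leaves the height of the barrier. For the path we have just walked, the calculation yields a barrier in electronic energy above the complex of the two partners at B3LYP-D3(BJ)/ma-def2-SVP (with p functions on hydrogen) in a conductor-like polarizable continuum model of acetonitrile that comes to 10.6 kcal/mol. Does a second functional on the same geometries give another number? The single-point energies there give a barrier in electronic energy above the complex of the two partners at ωB97M-V/def2-TZVP//B3LYP-D3(BJ)/ma-def2-SVP (with p functions on hydrogen) in a conductor-like polarizable continuum model of acetonitrile that comes to 11.4 kcal/mol.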